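Start with the reactant as drawn, `CC[C:9]1=[C:8](C(=O)OC)[C:4](=[O:3])[C:1](=[O:5])[N:10]1C`, a five-membered ring. N10 carries a methyl group and is bonded to C1 and C9. C9 carries an ethyl group and is double-bonded to C8, and C8 carries the methyl ester. C4 and C1 are neighbouring carbonyl carbons, with O3 on C4 and O5 on C1.

The reaction as drawn is `CC[C:9]1=[C:8](C(=O)OC)[C:4](=[O:3])[C:1](=[O:5])[N:10]1C>>CC/[C:9]([C:8](C(=O)OC)=[C:4]=[O:3])=[N:10]\C.[C-:1]#[O+:5]`.

The step drawn here, read from left to right, is a loss of carbon monoxide from a pyrrole-2,3-dione to an imidoylketene.

N10-C1 and C1-C4 break, so C1 leaves with O5 as carbon monoxide. C1-O5 rises to a triple bond. N10-C9 rises to a double bond and C4-C8 rises to a double bond, while C8-C9 drops to a single bond. The chain left behind holds a ketene at C4 and an imine at N10.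

From the structures, the ester on C8 would be expected to ease the negative charge developing at C8. The forecaster reasoned that the freed nitrogen lone pair would help push C1 out. The forecaster judged that the methyl and ethyl groups would assist mildly. Against that, the forecaster reasoned that two sigma bonds would break at once with one triple bond forming in return, and it expected that imbalance to govern the height of the barrier. For the end of the step, the forecaster argued that opening the ring and gaining carbon monoxide should roughly pay for the two lost sigma bonds. It reasoned that the cumulated ketene would cost energy and that electronic energy would lack any gain from entropy, so the step should end uphill.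

Now for numbers. Barriers are counted from the reactant at its lowest located minimum; unless something else is named they are given in electronic energy, in the gas phase, at ωB97M-V/def2-TZVP//B3LYP-D3(BJ)/def2-SVP. The calculation gives a 45.8 kcal/mol barrier in electronic energy above the reactant at its lowest located minimum at ωB97M-V/def2-TZVP//B3LYP-D3(BJ)/def2-SVP in the gas phase. On the height of that climb, the blind forecast of 38.0 kcal/mol for the barrier in electronic energy above the reactant at its lowest located minimum at ωB97M-V/def2-TZVP//B3LYP-D3(BJ)/def2-SVP in the gas phase lies 7.8 kcal/mol under the calculated value.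

Next, the kind of energy. Zero-point energy enters with a 42.5 kcal/mol barrier in electronic energy with zero-point energy above the reactant at its lowest located minimum at ωB97M-V/def2-TZVP//B3LYP-D3(BJ)/def2-SVP in the gas phase. The enthalpy of activation is the heat content of the saddle point minus that of the reactant. For this saddle point the calculation has a 43.2 kcal/mol barrier in enthalpy above the reactant at its lowest located minimum at ωB97M-V/def2-TZVP//B3LYP-D3(BJ)/def2-SVP in the gas phase. Free energy comes in with a 41.2 kcal/mol barrier in free energy (harmonic, 1 atm) above the reactant at its lowest located minimum at ωB97M-V/def2-TZVP//B3LYP-D3(BJ)/def2-SVP in the gas phase. Changing the standard state brings a 41.2 kcal/mol barrier in free energy (harmonic, 1 M) above the reactant at its lowest located minimum at ωB97M-V/def2-TZVP//B3LYP-D3(BJ)/def2-SVP in the gas phase. The low modes get their own treatment in a 41.7 kcal/mol barrier in free energy (low modes after Grimme, 1 atm) above the reactant at its lowest located minimum at ωB97M-V/def2-TZVP//B3LYP-D3(BJ)/def2-SVP in the gas phase. Its counterpart at the other standard state is a 41.7 kcal/mol barrier in free energy (low modes after Grimme, 1 M) above the reactant at its lowest located minimum at ωB97M-V/def2-TZVP//B3LYP-D3(BJ)/def2-SVP in the gas phase.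

Now keep the geometries and change the method. With the saddle point and the minima on both sides kept as optimised at B3LYP-D3(BJ)/def2-SVP, the barrier in electronic energy above the reactant at its lowest located minimum in the gas phase comes to 48.4 kcal/mol at B3LYP-D3(BJ)/def2-SVP, 43.8 kcal/mol at B3LYP-D3(BJ)/def2-TZVP, 45.0 kcal/mol at M06-2X/6-311+G(d,p), 51.9 kcal/mol at PBE0-D3(BJ)/def2-TZVP and 45.8 kcal/mol at ωB97M-V/def2-TZVP. Taking each method in turn, set against B3LYP-D3(BJ)/def2-SVP, B3LYP-D3(BJ)/def2-TZVP//B3LYP-D3(BJ)/def2-SVP lowers the barrier, counted from the reactant at its lowest located minimum, by 4.6 kcal/mol, both in electronic energy in the gas phase. Then, set against B3LYP-D3(BJ)/def2-SVP, M06-2X/6-311+G(d,p)//B3LYP-D3(BJ)/def2-SVP lowers the barrier, counted from the reactant at its lowest located minimum, by 3.3 kcal/mol, both in electronic energy in the gas phase. Finally, set against B3LYP-D3(BJ)/def2-SVP, PBE0-D3(BJ)/def2-TZVP//B3LYP-D3(BJ)/def2-SVP raises the barrier, counted from the reactant at its lowest located minimum, by 3.6 kcal/mol, both in electronic energy in the gas phase.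

That leaves where the step leads. The path ends with a 29.1 kcal/mol reaction energy in electronic energy between the minima at the two ends of the path at ωB97M-V/def2-TZVP//B3LYP-D3(BJ)/def2-SVP in the gas phase. The geometry method gives a 37.7 kcal/mol reaction energy in electronic energy between the minima at the two ends of the path at B3LYP-D3(BJ)/def2-SVP in the gas phase. The calculation also has a 31.8 kcal/mol reaction energy in electronic energy between the separate, relaxed molecules of the two sides at ωB97M-V/def2-TZVP//B3LYP-D3(BJ)/def2-SVP in the gas phase. The blind forecast of 8.0 kcal/mol for the reaction energy in electronic energy between the separate, relaxed molecules of the two sides at ωB97M-V/def2-TZVP//B3LYP-D3(BJ)/def2-SVP in the gas phase lies 23.8 kcal/mol under the calculated value.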